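In `COC(=O)C[S:7][O:2][CH2:8][C:1]#[C:5]C(=O)OC>>COC(=O)C[S@:7]([C:5](C(=O)OC)=[C:1]=[CH2:8])=[O:2]`, a methyl ester group sits directly on the alkyne carbon C5, the methylene carbon C8 stands next to the other alkyne carbon C1, and S7 carries a methylene carbon that bears a second methyl ester group. The step drawn here, read from left to right, is a [2,3]-sigmatropic rearrangement of a propargylic sulfenate to an allenyl sulfoxide. The reactant is an open chain with no ring as drawn. Its sulfur atom S7 has two single bonds, one to the ester-bearing methylene carbon and one to O2, and O2 links S7 to C8. C8 carries two hydrogens and is joined by a single bond to C1, which is joined by a triple bond to C5. C5 has no hydrogen, and its substituent is the carbonyl carbon of its ester group. Five bonds change in this step, all among the atoms S7, O2, C8, C1 and C5, and both ester groups stand outside this set. At the saddle point these reacting atoms form a ring of five atoms. C5-S7 forms. C8-O2 breaks, so O2 stays bonded to S7 alone. O2-S7 rises to a double bond. C1-C8 rises to a double bond, and C5-C1 drops from a triple to a double bond. In the open-chain product, C8 is a terminal methylene carbon, C1 bears two double bonds and no substituent, and C5 bears the ester group and S7. S7 now carries O2 as a double-bonded oxygen and is drawn as a stereocentre.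

The geometries come from B3LYP-D3(BJ)/def2-SVP; the barriers, electronic energies in the gas phase, count from the reactant at its lowest located minimum. From B3LYP/def2-SVP to B3LYP-D3(BJ)/def2-SVP this step's barrier goes from 21.2 kcal/mol to 15.8 kcal/mol: by -5.4 kcal/mol. The class's own record, 65 steps computed alike: a median move of -2.3 kcal/mol, eight of ten from -4.0 kcal/mol to -0.8 kcal/mol: this step lies under the lower end of that span. What to allow for on a next step of this class computed alike: 1.7 kcal/mol around the barrier at B3LYP/def2-SVP with the class's median added, as in eight of ten or more of these steps. For this step the sum is 18.9 kcal/mol and the barrier at B3LYP-D3(BJ)/def2-SVP 15.8 kcal/mol: 3.1 kcal/mol apart, outside the allowance; with nothing added the two barriers lie 5.4 kcal/mol apart; this step is itself among the 65 steps counted.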